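`C[N:1]([N:7]=O)[O:6][CH3:4]`

Start with what you can read off the drawing: which groups sit at the reacting atoms? The nitrogen N1 carries a methyl group, the nitroso nitrogen N7 with its terminal oxygen, and the oxygen O6, and O6 bears the methyl carbon C4. Here is the step as drawn: `C[N:1]([N:7]=O)[O:6][CH3:4]>>C[N:1]([N+:7](=O)[CH3:4])[O-:6]`. In this step a carbon-nitrogen bond forms and a carbon-oxygen bond breaks; the steps of its class, steps that start from one molecule, taken from two public data sets and computed anew, all share this pattern of bonds between the same elements. The sorting looks at the changing bonds and at which of them share an atom, at nothing beyond in the molecule; the members hold up to 10 non-hydrogen atoms.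

What is the reactant, then? It is a neutral open-chain molecule of six non-hydrogen atoms, in which N1 joins a nitroso group to a methoxy group. Where does the methyl carbon C4 stand at the outset? It is bonded to O6, and N7 carries no carbon at all. O6 and N7 are both neighbours of N1. Which bonds change as drawn? The carbon-oxygen bond C4-O6 breaks, and the carbon-nitrogen bond C4-N7 forms. What is new in the product? It is a neutral molecule with two formal charges: N7 now bears C4, a double-bonded oxygen and a positive charge, and O6 is a bare oxygen on N1 with a negative charge.

Barriers from the minimum at the reactant end of the path, in electronic energy, in the gas phase, on geometries optimised at B3LYP-D3(BJ)/def2-SVP. This step's barrier is 49.3 kcal/mol at B3LYP-D3(BJ)/def2-SVP and 55.3 kcal/mol at ωB97M-V/def2-TZVP: it moves by +6.0 kcal/mol. That move has a median of -0.6 kcal/mol in its class (120 steps computed alike) and runs from -2.1 kcal/mol to +3.6 kcal/mol in eight of ten: this step lies over the upper end of that span. Here the allowance outweighs the class's median move, -0.6 kcal/mol; for a next step computed alike expect the barrier at ωB97M-V/def2-TZVP within 4.2 kcal/mol of its barrier at B3LYP-D3(BJ)/def2-SVP plus the class's median: the sum lay that near in eight of ten or more of the steps counted. With nothing added this step's barriers at B3LYP-D3(BJ)/def2-SVP and at ωB97M-V/def2-TZVP lie 6.0 kcal/mol apart; once the median is added the distance is 6.6 kcal/mol (the sum: 48.7 kcal/mol): outside the allowance; here the barrier at B3LYP-D3(BJ)/def2-SVP taken as it is lies nearer than the sum. This step is itself among the 120 steps counted.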